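`CC(C)(C)[C:1]#[N+:7][CH-:5][C:6](C#N)=[CH2:8]`

A: The one position that varies here is the group on C1. Twelve groups are tried there: tert-butyl, 2-methoxyphenyl, propyl, 3-nitrophenyl, isopropyl, methoxymethyl, cyclopropyl, 4-fluorophenyl, phenyl, trifluoromethyl, 3-chlorophenyl and 3-methoxyphenyl.

B: Draw me one of them.

A: Take the tert-butyl member: `CC(C)(C)[C:1]#[N+:7][CH-:5][C:6](C#N)=[CH2:8]>>CC(C)(C)[C:1]1=[N:7][CH:5]=[C:6](C#N)[CH2:8]1`.

B: What do all twelve share?

A: One bond forms, C1-C8, and no bond is drawn as breaking. The chain C1, N7, C5, C6, C8 closes on itself. The product `CC(C)(C)C1=NC=C(C#N)C1` has a five-membered ring.

B: And the other bonds along that chain? Let us fix the term for them.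

A: By bond order is meant the Wiberg bond order in the IAO basis, at B3LYP-D3(BJ)/def2-SVP. As drawn, C5-C6 rises to a double bond and C6-C8 drops to a single bond. C1-N7 is drawn triple in the reactant and double in the product. In the reactant N7 carries a formal positive charge, C5 a formal negative charge and C8 is a methylene end. Neither formal charge remains in the product. The cyano group stands on C6 in every member.

B: Where does the varied group sit relative to the reacting atoms?

A: It is bonded directly to C1, one of the two atoms of the new bond, and it stays there in the product. C1 starts with two neighbours and ends with three.

B: How would you sort the twelve?

A: By the atom that the group puts on C1. Six members put a benzene ring there. The phenyl member has nothing else on that ring. The 2-methoxyphenyl member `[CH2:8]=[C:6](C#N)[CH-:5][N+:7]#[C:1]c1ccccc1OC` has its oxygen on the ring carbon next to the one bonded to C1. The 3-chlorophenyl, 3-nitrophenyl and 3-methoxyphenyl members share one ring position for their extra group, and the 4-fluorophenyl member has fluorine opposite the bond to C1.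

B: And the other six?

A: They put a saturated carbon on C1. That carbon bears three further carbons in the tert-butyl member, two in the isopropyl and cyclopropyl members and one in the propyl member. In the methoxymethyl member it bears an oxygen, and in the trifluoromethyl member `C=C(C#N)[CH-][N+]#CC(F)(F)F` it bears three fluorines.

B: Then the open questions. How high is the climb to the closure of the ring, how much does the group on C1 shift it, and does any other quantity move along with it?

A: We need the convention for energies. Unless something else is named, barriers are counted from the minimum at the reactant end of the path and given in electronic energy, in the gas phase, at ωB97M-V/def2-TZVP//B3LYP-D3(BJ)/def2-SVP. Begin with a saturated carbon on C1 set against a benzene ring: the barrier in electronic energy above the minimum at the reactant end of the path at ωB97M-V/def2-TZVP//B3LYP-D3(BJ)/def2-SVP in the gas phase for the 2-methoxyphenyl member, 10.5 kcal/mol, is higher than that for the tert-butyl member, 9.2 kcal/mol.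

B: What of the other benzene rings?

A: The fluorine-bearing ring goes beside the plain one: the barrier in electronic energy above the minimum at the reactant end of the path at ωB97M-V/def2-TZVP//B3LYP-D3(BJ)/def2-SVP in the gas phase for the 4-fluorophenyl member, 8.5 kcal/mol, and that for the phenyl member, 8.6 kcal/mol, are about the same. The chlorine and the methoxy group share a ring position, and for this pair the barrier in electronic energy above the minimum at the reactant end of the path at ωB97M-V/def2-TZVP//B3LYP-D3(BJ)/def2-SVP in the gas phase for the 3-chlorophenyl member, 8.7 kcal/mol, and that for the 3-methoxyphenyl member, 8.6 kcal/mol, are about the same. The nitro group on that same position goes beside a saturated chain: the barrier in electronic energy above the minimum at the reactant end of the path at ωB97M-V/def2-TZVP//B3LYP-D3(BJ)/def2-SVP in the gas phase for the propyl member, 9.4 kcal/mol, and that for the 3-nitrophenyl member, 8.9 kcal/mol, are about the same.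

B: And the remaining saturated groups?

A: Here the oxygen-bearing chain meets the cyclopropyl group: the barrier in electronic energy above the minimum at the reactant end of the path at ωB97M-V/def2-TZVP//B3LYP-D3(BJ)/def2-SVP in the gas phase for the methoxymethyl member, 9.9 kcal/mol, is higher than that for the cyclopropyl member, 8.2 kcal/mol. The isopropyl group comes with a barrier for the isopropyl member of 9.0 kcal/mol in electronic energy above the minimum at the reactant end of the path at ωB97M-V/def2-TZVP//B3LYP-D3(BJ)/def2-SVP in the gas phase.

B: That leaves the three fluorines.

A: The highest barrier in electronic energy above the minimum at the reactant end of the path at ωB97M-V/def2-TZVP//B3LYP-D3(BJ)/def2-SVP in the gas phase in the series is 11.9 kcal/mol, for the trifluoromethyl member. Over the twelve members the calculation finds a range of 3.7 kcal/mol between the lowest and the highest value of the barrier in electronic energy above the minimum at the reactant end of the path at ωB97M-V/def2-TZVP//B3LYP-D3(BJ)/def2-SVP in the gas phase in the series.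

B: Now one other quantity at a time. What about the reaction energy?

A: For the group with three fluorines there is a reaction energy for the trifluoromethyl member of -52.8 kcal/mol in electronic energy between the minima at the two ends of the path at ωB97M-V/def2-TZVP//B3LYP-D3(BJ)/def2-SVP in the gas phase. The cyclopropyl group comes with a reaction energy for the cyclopropyl member of -52.8 kcal/mol in electronic energy between the minima at the two ends of the path at ωB97M-V/def2-TZVP//B3LYP-D3(BJ)/def2-SVP in the gas phase. With the oxygen-bearing chain we reach a reaction energy for the methoxymethyl member of -51.4 kcal/mol in electronic energy between the minima at the two ends of the path at ωB97M-V/def2-TZVP//B3LYP-D3(BJ)/def2-SVP in the gas phase. The ring with the oxygen next to C1 gives a reaction energy for the 2-methoxyphenyl member of -52.3 kcal/mol in electronic energy between the minima at the two ends of the path at ωB97M-V/def2-TZVP//B3LYP-D3(BJ)/def2-SVP in the gas phase. The nitro-bearing ring gives a reaction energy for the 3-nitrophenyl member of -54.2 kcal/mol in electronic energy between the minima at the two ends of the path at ωB97M-V/def2-TZVP//B3LYP-D3(BJ)/def2-SVP in the gas phase.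

B: Next the new bond itself. How long is it at the saddle point?

A: The optimised structures have C1-C8 at 2.43 Å at the transition state of the methoxymethyl member, C1-C8 at 2.44 Å at the transition state of the propyl member and C1-C8 at 2.46 Å at the transition state of the trifluoromethyl member.

B: And how far has its bond order come?

A: For the propyl chain, C1-C8 has covered 25% of the way to its product bond order at the transition state of the propyl member. For the group with three fluorines, C1-C8 has covered 24% of the way to its product bond order at the transition state of the trifluoromethyl member.

B: Is the saddle point early or late along the path?

A: The transition state is early in all twelve members.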